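The bonds to be made and broken are read from `O=C1CC[N+:3](=[CH2:7])[N-:5]1.c1coc([C:1]#[CH:9])c1>>O=C1CC[N:3]2[CH2:7][C:1](c3ccco3)=[CH:9][N:5]12`. As drawn, from left to right, this step is a 1,3-dipolar cycloaddition of an azomethine imine to an alkyne.

Which bonds change? Two bonds form, C7-C1 and N5-C9, and none breaks outright. C7-N3 drops to a single bond, and the triple bond C1-C9 becomes a double bond.

What is the azomethine imine? The azomethine imine `[CH2:7]=[N+:3]1CCC(=O)[N-:5]1` is a five-membered ring of the adjacent nitrogens N3 and N5, two methylene carbons and a carbonyl carbon. N3 bears the positive formal charge and a double bond to the exocyclic methylene carbon C7. N5 bears the negative formal charge and is bonded to the carbonyl carbon.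

What is its partner? The alkyne `[CH:9]#[C:1]c1ccco1` is terminal. C1 bears a furan ring, joined through the ring carbon next to the oxygen, and C9 bears one hydrogen.

What is new in the product? The product `O=C1CC[N:3]2[CH2:7][C:1](c3ccco3)=[CH:9][N:5]12` has a new five-membered ring of N3, C7, C1, C9 and N5, which shares both nitrogens with the original ring. It bears no formal charges. C7 is now a methylene carbon between N3 and C1, and C9 bears N5 and its hydrogen.

Counted from the separated molecules: electronic energies, gas phase, geometries from B3LYP-D3(BJ)/def2-SVP throughout. At B3LYP/def2-SVP this step's barrier is 10.5 kcal/mol, at B3LYP-D3(BJ)/def2-SVP 3.1 kcal/mol: a move by -7.4 kcal/mol. Its class, 392 steps computed alike, has a median of -8.6 kcal/mol for that change, with eight of ten from -10.1 kcal/mol to -7.3 kcal/mol: this step lies inside that span. For a next step computed alike expect the barrier at B3LYP-D3(BJ)/def2-SVP within 1.5 kcal/mol of its barrier at B3LYP/def2-SVP plus the class's median: the sum lay that near in eight of ten or more of the steps counted. Taken as it is, this step's barrier at B3LYP/def2-SVP misses the one at B3LYP-D3(BJ)/def2-SVP by 7.4 kcal/mol; the sum comes to 1.9 kcal/mol with the median, 1.2 kcal/mol away: within the allowance. This step is one of the 392 steps counted.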